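`C[N:1]=[N+:2]=[N-:9].N#Cc1cccc([C:3]#[CH:6])c1`

Start with the two partners as drawn. The azide carries a methyl group on N1, then comes N2 in the middle, and N9 is the bare end of the three-nitrogen chain. On the alkyne, C6 is the terminal carbon with its one hydrogen, while C3 carries the aryl ring, and that ring has a cyano group in the meta position. The reaction as drawn is `C[N:1]=[N+:2]=[N-:9].N#Cc1cccc([C:3]#[CH:6])c1>>C[n:1]1[n:2][n:9][c:3](-c2cccc(C#N)c2)[cH:6]1`.

The step drawn here, read from left to right, is a 1,3-dipolar cycloaddition of an azide to an alkyne.

Two new bonds are needed: N1-C6 forms and N9-C3 forms. The product is a triazole, a ring of five atoms. In it, the methyl-bearing N1 is bonded to C6 and the aryl-bearing C3 is bonded to N9.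

What should such a step cost? The forecaster reasoned that the azide was a sluggish partner, with a heavy price for bending it toward the transition state. The alkyne would have to bend as well, and the forecaster judged that both costs would go into the barrier. On the energy of the whole step, the forecaster reasoned that a carbon-carbon pi bond and a nitrogen-nitrogen pi bond would be traded for two strong sigma bonds. It reasoned that gaining the triazole ring, conjugated with the aryl ring, would make the step strongly downhill.

Time to put the pencil down and open the calculation. Here the level is ωB97M-V/def2-TZVP//B3LYP-D3(BJ)/def2-SVP in the gas phase, energies are told in electronic energy and a barrier is measured from the separated molecules, save where something else is named. The calculation finds a barrier of 19.5 kcal/mol above the separated molecules, in electronic energy at ωB97M-V/def2-TZVP//B3LYP-D3(BJ)/def2-SVP in the gas phase. The blind forecast of 23.5 kcal/mol for the barrier in electronic energy above the separated molecules at ωB97M-V/def2-TZVP//B3LYP-D3(BJ)/def2-SVP in the gas phase came out 4.0 kcal/mol too high.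

A barrier depends on where the count starts. So far the start was the two separated partners. The other starting point is the complex that the two partners form at the reactant end of the path. The same saddle point, taken from this second zero, comes out as a barrier of 22.6 kcal/mol above the complex of the two partners, in electronic energy at ωB97M-V/def2-TZVP//B3LYP-D3(BJ)/def2-SVP in the gas phase. For the distance between the two zeros, counted from the complex of the two partners the barrier in electronic energy at B3LYP-D3(BJ)/def2-SVP in the gas phase is 4.7 kcal/mol higher than counted from the separated molecules. One caution: in a basis of this size each partner borrows the other's basis functions once the two are close, which lowers the complex and the transition state by a few kcal/mol against the separated molecules (basis-set superposition).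

Now keep the geometries as they are and change only the method used for the energy. With the saddle point and the minima on both sides kept as optimised at B3LYP-D3(BJ)/def2-SVP, the barrier in electronic energy above the separated molecules in the gas phase comes to 14.1 kcal/mol at B3LYP-D3(BJ)/def2-SVP, 17.9 kcal/mol at B3LYP-D3(BJ)/def2-TZVP, 19.3 kcal/mol at M06-2X/6-311+G(d,p), 13.7 kcal/mol at PBE0-D3(BJ)/def2-SVP and 19.5 kcal/mol at ωB97M-V/def2-TZVP. Taking the shifts one by one, from B3LYP-D3(BJ)/def2-SVP to B3LYP-D3(BJ)/def2-TZVP//B3LYP-D3(BJ)/def2-SVP the barrier, counted from the separated molecules, rises by 3.8 kcal/mol; both barriers are in electronic energy in the gas phase. With a change of method, from B3LYP-D3(BJ)/def2-SVP to M06-2X/6-311+G(d,p)//B3LYP-D3(BJ)/def2-SVP the barrier, counted from the separated molecules, rises by 5.2 kcal/mol; both barriers are in electronic energy in the gas phase. For the remaining method, from B3LYP-D3(BJ)/def2-SVP to PBE0-D3(BJ)/def2-SVP//B3LYP-D3(BJ)/def2-SVP the barrier, counted from the separated molecules, moves by 0.4 kcal/mol: the two values count as about the same; both barriers are in electronic energy in the gas phase.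

That leaves where the step leads, which is the triazole `Cn1cc(-c2cccc(C#N)c2)nn1`. The path ends with a reaction energy of -73.5 kcal/mol between the minima at the two ends of the path, in electronic energy at ωB97M-V/def2-TZVP//B3LYP-D3(BJ)/def2-SVP in the gas phase. The path also has a reaction energy of -72.0 kcal/mol between the minima at the two ends of the path, in electronic energy at B3LYP-D3(BJ)/def2-SVP in the gas phase. The step carries a reaction energy of -77.1 kcal/mol between the separate, relaxed molecules of the two sides, in electronic energy at ωB97M-V/def2-TZVP//B3LYP-D3(BJ)/def2-SVP in the gas phase. The blind forecast of -62.0 kcal/mol for the reaction energy in electronic energy between the separate, relaxed molecules of the two sides at ωB97M-V/def2-TZVP//B3LYP-D3(BJ)/def2-SVP in the gas phase came out 15.1 kcal/mol too high.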